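`FC(F)[C:6]#[N+:5][S-:2].FC(F)(F)Oc1cccc([CH:7]=[O:4])c1`

The difluoromethyl group sits on C6, the carbon of the triple bond to N5. N5 bears the formal positive charge, and S2, at the end of the chain, bears the formal negative charge. In the other partner, C7 is an aldehyde carbon, double-bonded to O4 and carrying a benzene ring with a trifluoromethoxy group in the meta position. The reaction as drawn is `FC(F)[C:6]#[N+:5][S-:2].FC(F)(F)Oc1cccc([CH:7]=[O:4])c1>>FC(F)[C:6]1=[N:5][S:2][C@H:7](c2cccc(OC(F)(F)F)c2)[O:4]1`.

The step drawn here, read from left to right, is a 1,3-dipolar cycloaddition of a nitrile sulfide to a carbonyl group.

C6-O4 and S2-C7 are the two bonds that form, N5-C6 drops from a triple to a double bond, and O4-C7 drops to a single bond. The product holds a five-membered ring. The saddle point and the minima on both sides were optimised at B3LYP-D3(BJ)/def2-SVP in the gas phase, and every other level here is a single point on those geometries. Two things are open. How high is the barrier at each level, and how far does it differ from the number at the level of the optimisation? What does the reaction energy come to at each level?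

Barriers are counted from the complex of the two partners; unless something else is named they are given in electronic energy, in the gas phase, at B3LYP-D3(BJ)/def2-SVP. The shifts come first, beginning with the dispersion term. At B3LYP-D3(BJ)/def2-SVP, in electronic energy, the D3(BJ) dispersion term moves the barrier, counted from the complex of the two partners, by 0.1 kcal/mol, which counts as about the same. The next level differs in its basis set alone, and going from B3LYP-D3(BJ)/def2-SVP to B3LYP-D3(BJ)/def2-TZVP//B3LYP-D3(BJ)/def2-SVP, in electronic energy in the gas phase, moves the barrier, counted from the complex of the two partners, by 0.1 kcal/mol, which counts as about the same. The two levels after it pair another functional with other basis sets. For the first of them, going from B3LYP-D3(BJ)/def2-SVP to M06-2X/6-311+G(d,p)//B3LYP-D3(BJ)/def2-SVP, in electronic energy in the gas phase, raises the barrier, counted from the complex of the two partners, by 2.7 kcal/mol. For the second, going from B3LYP-D3(BJ)/def2-SVP to M06-2X/def2-TZVP//B3LYP-D3(BJ)/def2-SVP, in electronic energy in the gas phase, raises the barrier, counted from the complex of the two partners, by 2.1 kcal/mol. The last level keeps the basis set of the optimisation, and going from B3LYP-D3(BJ)/def2-SVP to ωB97X-D/def2-SVP//B3LYP-D3(BJ)/def2-SVP, in electronic energy in the gas phase, raises the barrier, counted from the complex of the two partners, by 2.0 kcal/mol.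

Now the barriers themselves, in the same order of levels. With the saddle point and the minima on both sides kept as optimised at B3LYP-D3(BJ)/def2-SVP, the barrier in electronic energy above the complex of the two partners in the gas phase comes to 11.5 kcal/mol at B3LYP-D3(BJ)/def2-SVP, 11.6 kcal/mol at B3LYP/def2-SVP, 11.6 kcal/mol at B3LYP-D3(BJ)/def2-TZVP, 14.2 kcal/mol at M06-2X/6-311+G(d,p), 13.6 kcal/mol at M06-2X/def2-TZVP and 13.5 kcal/mol at ωB97X-D/def2-SVP.

The second question concerns the two ends of the path. The calculation gives the step as a whole a -21.1 kcal/mol reaction energy in electronic energy between the minima at the two ends of the path at B3LYP-D3(BJ)/def2-SVP in the gas phase. The next single point, on the same minima, yields a -21.9 kcal/mol reaction energy in electronic energy between the minima at the two ends of the path at B3LYP/def2-SVP//B3LYP-D3(BJ)/def2-SVP in the gas phase. The one after it has a -21.8 kcal/mol reaction energy in electronic energy between the minima at the two ends of the path at B3LYP-D3(BJ)/def2-TZVP//B3LYP-D3(BJ)/def2-SVP in the gas phase. The following two single points yield a -28.3 kcal/mol reaction energy in electronic energy between the minima at the two ends of the path at M06-2X/6-311+G(d,p)//B3LYP-D3(BJ)/def2-SVP in the gas phase and a -29.7 kcal/mol reaction energy in electronic energy between the minima at the two ends of the path at M06-2X/def2-TZVP//B3LYP-D3(BJ)/def2-SVP in the gas phase. The series closes with a -29.1 kcal/mol reaction energy in electronic energy between the minima at the two ends of the path at ωB97X-D/def2-SVP//B3LYP-D3(BJ)/def2-SVP in the gas phase.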